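Look first at what is drawn. You have two dienes, `[CH2:3]=[CH:9]/[CH:8]=[CH:2]\OC` and `[CH2:3]=[CH:9]/[CH:8]=[CH:2]\C#N`, and one partner for both, `O=C/[CH:1]=[CH:4]/Cl`. What sits on the reacting atoms? In the partner, C1 bears the aldehyde group and C4 bears the chlorine. In the diene, C3 is a methylene end, and C2, the other end, bears the one group that varies: methoxy in one member, cyano in the other. Two bonds form, C3-C4 and C2-C1, and a six-membered ring closes. So the change sits directly on an atom that gains a bond.

What would you guess from the structures alone? The forecaster reasoned that the aldehyde group and the chlorine pull electron density out of the partner's double bond. It expected the oxygen lone pair of the methoxy group to push density into the diene and narrow the orbital gap. The nitrile should pull density out of the diene, which would leave both partners electron-poor and mismatched. The forecaster judged that mismatch to be a large effect. It expected the methoxy member to have the lower barrier, and it guessed a size for the gap between the two.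

Before any energy, the convention: unless something else is named, an energy here is an electronic energy at ωB97M-V/def2-TZVP on geometries from B3LYP-D3(BJ)/def2-SVP in the gas phase, and a barrier is counted from the separated molecules. The members are compared by their exo transition states, and the endo ones are left out. The blind forecast that the methoxy member would have the lower barrier holds: the barrier in electronic energy above the separated molecules at ωB97M-V/def2-TZVP//B3LYP-D3(BJ)/def2-SVP in the gas phase for the cyano member, 25.8 kcal/mol, is higher than that for the methoxy member, 19.6 kcal/mol. For the size of the gap, the blind forecast of 4.0 kcal/mol for the gap by which the methoxy member would lie below the other, both barriers taken in electronic energy above the separated molecules at ωB97M-V/def2-TZVP//B3LYP-D3(BJ)/def2-SVP in the gas phase, came out 2.2 kcal/mol too small. Going from one member to the other, the calculation finds that the barrier in electronic energy above the separated molecules at ωB97M-V/def2-TZVP//B3LYP-D3(BJ)/def2-SVP in the gas phase of the cyano member lies 6.2 kcal/mol above that of the methoxy member.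

Now the transition states. The group stands on C2. The next bond to ask about is C2-C1. In the computed structures, C2-C1 at the transition state of the methoxy member, 2.97 Å, is longer than that bond at the transition state of the cyano member, 2.58 Å. For the question of progress, bond orders are Wiberg bond orders in the IAO basis, at B3LYP-D3(BJ)/def2-SVP. How far has C2-C1 come? The share of its change in bond order that C2-C1 has made at the transition state of the cyano member, 25%, is larger than that at the transition state of the methoxy member, 13%.

Turn to the other new bond, C3-C4, at the methylene end. C3-C4 at the transition state of the methoxy member, 1.94 Å, is shorter than that bond at the transition state of the cyano member, 2.03 Å, and the share of its change in bond order that C3-C4 has made at the transition state of the methoxy member, 52%, and that at the transition state of the cyano member, 48%, are about the same. Now stay inside one member at a time. At the transition state of the methoxy member, C3-C4 is further along than C2-C1, and at the transition state of the cyano member, C3-C4 is further along than C2-C1. Where on the path do these saddle points stand? The transition state is early in both members.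

And where does the step end? The reaction energy in electronic energy between the separate, relaxed molecules of the two sides at ωB97M-V/def2-TZVP//B3LYP-D3(BJ)/def2-SVP in the gas phase for the methoxy member, -43.5 kcal/mol, and that for the cyano member, -42.7 kcal/mol, are about the same. What about the barriers from the geometry calculation itself? The barrier in electronic energy above the separated molecules at B3LYP-D3(BJ)/def2-SVP in the gas phase for the cyano member, 18.3 kcal/mol, is higher than that for the methoxy member, 11.5 kcal/mol.

One question is left for this pair: how does the C2-C1 distance at the transition state sit beside the barrier?

In this pair the lower barrier in electronic energy above the separated molecules at ωB97M-V/def2-TZVP//B3LYP-D3(BJ)/def2-SVP in the gas phase goes with the longer C2-C1 distance at the transition state.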